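What happens in this step, and what margin do I keep on the barrier of a further step of its class?

Let us begin with the drawing: `Fc1cccc(/[C:8]([CH3:9])=[CH:5]/[CH:3]=[O:2])c1>>Fc1cccc([C:8](=[CH2:9])/[CH:5]=[CH:3]\[OH:2])c1`.

As drawn, from left to right, this step is a [1,5] sigmatropic shift of hydrogen from a methyl group, cis to the carbonyl group, to the oxygen of an enone or enal, giving a dienol.

Take the reactant from its reacting atoms outward. O2 is the carbonyl oxygen of an aldehyde group: it is double-bonded to C3, and C3 bears one hydrogen and a bond to C5. C5 bears one hydrogen and is double-bonded to C8. C8 carries two groups: the methyl carbon C9, with H9 as one of its three hydrogens, and an aryl ring. That ring has one fluorine, meta to the ring carbon bonded to C8.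

In the step, the H9-C9 bond breaks and the H9-O2 bond forms. Along the chain, C9-C8 rises to a double bond, C8-C5 drops to a single bond, C5-C3 rises to a double bond, and C3-O2 drops to a single bond. New in the dienol are a methylene end at C9 and a hydroxyl group on C3, drawn cis to C8 across the new double bond.

Both barriers count from the reactant at its lowest located minimum, at B3LYP-D3(BJ)/def2-SVP, with geometries and harmonic frequencies of that level, as an ideal gas at 298.15 K and 1 atm; in this class one molecule passes through the saddle point.

A free energy of activation holds more than the electronic barrier: the changes in zero-point energy and thermal enthalpy, and the entropy change times minus the temperature.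

This step's barrier: 26.3 kcal/mol in electronic energy, 24.7 kcal/mol in free energy; the correction is -1.6 kcal/mol.

Counted over 225 of the class's steps, the correction has a median of -1.6 kcal/mol; the middle four fifths reach from -2.0 kcal/mol to -1.2 kcal/mol; the step told here lies inside that range.

Take 1.6 kcal/mol off a further step's electronic barrier to estimate its barrier in free energy; of the class's counted steps at least four in five lay within the margin, 0.4 kcal/mol.

Here: 26.3 kcal/mol less 1.6 kcal/mol leaves 24.7 kcal/mol, against 24.7 kcal/mol computed: 0.0 kcal/mol apart, inside the margin.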